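A phenyl group stands on the carbonyl carbon of one molecule, and a methyl group and a difluoroethyl chain stand on the carbonyl carbon of the other: `c1ccc([C:6]([CH:2]=[C:8]=[O:10])=[O:5])cc1.C[C:9](CC(F)F)=[O:1]>>C[C@:9]1(CC(F)F)[O:5][C:6](c2ccccc2)=[CH:2][C:8](=[O:10])[O:1]1`. As drawn, from left to right, this step is a [4+2] cycloaddition of an alpha-oxoketene with a carbonyl compound to a 1,3-dioxin-4-one. In the alpha-oxoketene `[O:10]=[C:8]=[CH:2][C:6](=[O:5])c1ccccc1`, C6 bears the phenyl group and is double-bonded to the oxygen O5. Its remaining bond leads to C2, which carries one hydrogen. C2 is double-bonded to C8, and C8 is in turn double-bonded to O10, so C8 carries neither a hydrogen nor a carbon substituent beyond C2. The atoms O5, C6, C2 and C8 make up an open chain of four atoms, with an oxygen at one end and a carbon at the other. In the carbonyl compound `C[C:9](=[O:1])CC(F)F`, C9 is double-bonded to O1 and bears a methyl group and a methylene group. That methylene group leads on to a carbon with two fluorine atoms and one hydrogen. The oxygen O5 takes up a new bond to C9, and the oxygen O1 takes up a new bond to C8, one at each end of the chain. O5-C6 drops to a single bond. C9-O1 drops to a single bond. C2-C8 drops to a single bond. C6-C2 rises to a double bond. The product `C[C@@:9]1(CC(F)F)[O:1][C:8](=[O:10])[CH:2]=[C:6](c2ccccc2)[O:5]1` holds a new six-membered ring of four carbons and two oxygens. C9 now bears two ring oxygens beside its methyl group and its difluoroethyl chain, and it is a stereocentre. Geometries from B3LYP-D3(BJ)/def2-SVP; on them electronic energies in the gas phase, barriers from the complex of the two partners. The two molecules first bind to a complex that lies 8.1 kcal/mol below them at M06-2X/def2-TZVP; from the separated molecules the saddle point stands at 4.2 kcal/mol: the barriers here count from the complex, where the climb starts. The barrier of this step: 12.3 kcal/mol at M06-2X/def2-TZVP; 11.1 kcal/mol at ωB97M-V/def2-TZVP; the move, -1.2 kcal/mol. Over 248 steps of the class, computed alike, that change has a median of -1.1 kcal/mol; its middle eight tenths run from -1.5 kcal/mol to -0.7 kcal/mol: this step lies inside that span. In eight of ten or more of these steps the class's median, added to the barrier at M06-2X/def2-TZVP, gave the barrier at ωB97M-V/def2-TZVP to within 0.4 kcal/mol: on a next step of the class computed alike allow for that much. This step's own sum, 11.2 kcal/mol, misses its barrier at ωB97M-V/def2-TZVP by 0.1 kcal/mol: within the allowance; without the median added the miss is 1.2 kcal/mol; this step is one of the 248 steps counted.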